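A phenyl ring and a pyridine ring flank the reacting atoms of the step drawn as `c1ccc([C:3](=[O:9])[N-:1][N+:2]#[C:5]c2cccnc2)cc1>>c1ccc(-[c:3]2[o:9][c:5](-c3cccnc3)[n:2][n:1]2)cc1`. The step drawn here, read from left to right, is a ring closure of an N-acyl nitrile imine to a 1,3,4-oxadiazole. The reactant is an open chain of five atoms, O9, C3, N1, N2 and C5, with a ring substituent at each of its two carbons. C3 is the carbonyl carbon: it carries the phenyl ring, is double-bonded to O9 and is singly bonded to N1. C5 carries the pyridine ring through the ring carbon meta to the pyridine nitrogen, and it is triply bonded to N2. The two chain nitrogens stand next to each other, and each carries a formal charge: N1 is negative and N2 is positive. Neither nitrogen bears a hydrogen or any substituent outside the chain. O9 and C5 are the two ends of the chain, and the one bond that forms, C5-O9, joins them. The product is neutral as drawn, with a five-membered ring of these same five atoms. In its drawn bond pattern, C3-O9 drops to a single bond, N1-C3 rises to a double bond, and C5-N2 drops to a double bond. A barrier is counted from the reactant at its lowest located minimum; one level serves throughout, B3LYP-D3(BJ)/def2-SVP, and the energies are electronic; the structures are the gas-phase ones throughout, and a solvent model is laid on them in single-point calculations. This step's barrier stands at 6.1 kcal/mol in the gas phase and at 7.9 kcal/mol in a conductor-like polarizable continuum model of acetonitrile, and the shift is +1.8 kcal/mol. Looking at all 134 counted steps of this class, the barrier shifts by a median of +1.5 kcal/mol, in eight of ten steps by +0.6 kcal/mol to +1.9 kcal/mol; this step belongs to those counted and lies within that span. If a further step of this class is in question, the barrier in the conductor-like model of acetonitrile is estimated as the one in the gas phase plus 1.5 kcal/mol; the margin that goes with the estimate is 0.9 kcal/mol (so far does the span reach from its median); such a margin leaves the continuum model's own error aside; the margin of this class is larger than half of its median shift (0.9 kcal/mol against 1.5 kcal/mol): in eight of ten counted steps the barrier shifts the same way, by +0.6 kcal/mol at one end and +1.9 kcal/mol at the other. On the present step 6.1 kcal/mol plus 1.5 kcal/mol comes out at 7.6 kcal/mol; in the conductor-like model of acetonitrile the calculation finds 7.9 kcal/mol, and that leaves 0.3 kcal/mol, inside the margin; with nothing added the gap would be 1.8 kcal/mol.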